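`[CH2:9]=[N+:1]=[N-:2].C[C:4]#[C:6]c1ccc(C#N)cc1`

Five atoms make up the ring in which the bonds change: C9, N1, N2, C6 and C4. As someone who runs reactions like this one, I start with the drawing: `[CH2:9]=[N+:1]=[N-:2].C[C:4]#[C:6]c1ccc(C#N)cc1>>C[C:4]1=[C:6](c2ccc(C#N)cc2)[N:2]=[N:1][CH2:9]1`. The step drawn here, read from left to right, is a 1,3-dipolar cycloaddition of a diazo compound to an alkyne.

On the left stands the diazo compound `[CH2:9]=[N+:1]=[N-:2]`. C9 is its carbon and carries two hydrogens, N1 is the middle nitrogen and N2 is the terminal one. Its partner is the alkyne `C[C:4]#[C:6]c1ccc(C#N)cc1`. C4 carries a methyl group, and C6 carries an aryl ring with a cyano group on it. The two ends of the alkyne differ, so the way round matters: as drawn, C9 bonds to the methyl-bearing C4, and N2 bonds to the aryl-bearing C6.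

Two bonds form, C9-C4 and N2-C6, and they close the ring of the product. In the drawing, C9-N1 drops to a single bond. C4-C6 is a triple bond on the left and a double bond on the right, and that double bond stays in the ring, with the methyl group and the aryl ring still in their places.

Before any numbers, the terms need fixing. For what comes next, the level is B3LYP-D3(BJ)/def2-SVP in the gas phase, the energies are given in electronic energy and a barrier is counted from the complex of the two partners, unless something else is named. For the bonds, by bond order is meant the Wiberg bond order in the IAO basis.

Where on the path does the transition state lie? The transition state comes at 27% of the stretch of the path in which the bonds change. The atoms to look at there are the two pairs C9 and C4, then N2 and C6: at 27% of the stretch of the path in which the bonds change, the electronic energy at B3LYP-D3(BJ)/def2-SVP in the gas phase is 19.1 kcal/mol above the complex of the two partners, with C9-C4 at 2.15 Å (bond order 0.35), N2-C6 at 2.51 Å (0.18).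

Which of the two new bonds has come further at that point? C9-C4 is further along than N2-C6 at the transition state. How does the transition state rate on the scale from early to late? Early or late is judged here by the bond orders: on average the two forming bonds have come 25% of their way at the transition state (early under 40%, late over 60%), which makes it early; the place on the way, in per cent of the stretch, is a second measure.

The calculation puts the climb to this point at a 19.1 kcal/mol barrier above the complex of the two partners, in electronic energy at B3LYP-D3(BJ)/def2-SVP in the gas phase. Beside it stands a 21.6 kcal/mol barrier above the complex of the two partners, in electronic energy at ωB97M-V/def2-TZVP//B3LYP-D3(BJ)/def2-SVP in the gas phase.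

Do the two new bonds change together or one after the other? Along the path C9-C4 changes before N2-C6. On the same stretch, C9-C4 has made half of its change by 36% of the stretch of the path in which the bonds change, and N2-C6 has made half of its change by 63% of that stretch. Along the path the bonds change in one stage.

Now the atoms to look at are N2 and C6, with C9 and C4 beside them: at 99% of the stretch of the path in which the bonds change, the electronic energy at B3LYP-D3(BJ)/def2-SVP in the gas phase is 32.3 kcal/mol below the complex of the two partners, with C9-C4 at 1.51 Å (bond order 1.00), N2-C6 at 1.55 Å (0.98). The path goes on beyond the point at 99% of that stretch: the energy there is still 15.4 kcal/mol above the minimum at the product end of the path. The calculation gives a reaction energy of -47.7 kcal/mol between the minima at the two ends of the path, in electronic energy at B3LYP-D3(BJ)/def2-SVP in the gas phase.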